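`C[c:9]1c(=O)o[cH:4][cH:2][cH:8]1.c1csc([C:1]#[CH:7])c1`

Start with the groups on the reacting atoms. In the pyrone ring, C9 carries a methyl group and stands next to the carbonyl carbon, while C4 carries a hydrogen and stands next to the ring oxygen. In the alkyne, C1 carries the thiophene ring and C7, at the other end of the triple bond, carries a hydrogen. The reaction as drawn is `C[c:9]1c(=O)o[cH:4][cH:2][cH:8]1.c1csc([C:1]#[CH:7])c1>>C[C@:9]12C(=O)O[C@H:4]([CH:2]=[CH:8]1)[CH:7]=[C:1]2c1cccs1`.

The step drawn here, read from left to right, is a Diels-Alder reaction of a 2-pyrone with an alkyne.

Two bonds form, C9-C1 and C4-C7. C9 and C4 become the two bridgehead carbons of the bicyclic product, and C9 keeps its methyl group. C8-C2 rises to a double bond in the product as drawn, while C1-C7 drops from a triple to a double bond and C9-C8 and C4-C2 drop to single bonds.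

What might the structures alone lead one to expect? The forecaster reasoned that C9 and C1, two substituted carbons, would be the slow pair. It reasoned that the oxygen beside C4 would activate that carbon and that C7 would be the open partner, carrying only a hydrogen. From the structures one would expect C4-C7 to change before C9-C1. The forecaster expected a single stage through one transition state, with no intermediate. The forecaster reasoned that the pyrone would have to give up its conjugation and that the alkyne would be a weak dienophile without strong withdrawing groups. The forecaster pictured a central transition state for so poorly matched a pair.

Now to the path itself. The level is B3LYP-D3(BJ)/def2-SVP in the gas phase and the energies are given in electronic energy, unless something else is named; a barrier is counted from the complex of the two partners. Bond orders are Wiberg bond orders in the IAO basis and charges are IAO charges.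

Where does the transition state lie? The transition state lies at 27% of the stretch of the path in which the bonds change. Take the pairs C9-C1 and C4-C7 there: 26% into the stretch of the path in which the bonds change, the electronic energy at B3LYP-D3(BJ)/def2-SVP in the gas phase stands at 22.2 kcal/mol above the complex of the two partners; C9-C1 is 2.83 Å long (bond order 0.13), C4-C7 is 1.95 Å long (0.48). The blind forecast that the transition state would be central does not hold: judged by how far the bond changes have come at the transition state, 32% on average (under 40% early, over 60% late), the transition state is early; the per cent of the stretch says where it lies on the way, which is another measure.

Do the two new bonds change together or one after the other? The blind forecast that C4-C7 would change before C9-C1 along the path holds: along the path C4-C7 changes before C9-C1. For the bond at C7, C4-C7 reaches half of its change at 27% of the stretch of the path in which the bonds change. For the bond at C9, C9-C1 reaches half of its change at 67% of that stretch.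

As for the shape of the path, the blind forecast that the path would run in one stage holds: the path runs in one stage.

How high is the climb? It comes out as a barrier of 28.5 kcal/mol in electronic energy above the complex of the two partners at ωB97M-V/def2-TZVP//B3LYP-D3(BJ)/def2-SVP in the gas phase. Beside it stands a barrier of 22.2 kcal/mol in electronic energy above the complex of the two partners at B3LYP-D3(BJ)/def2-SVP in the gas phase. The blind forecast of 27.0 kcal/mol for the barrier in electronic energy above the complex of the two partners at B3LYP-D3(BJ)/def2-SVP in the gas phase was 4.8 kcal/mol too high.

Now look once more at C9-C1 and C4-C7: 98% into the stretch of the path in which the bonds change, the electronic energy at B3LYP-D3(BJ)/def2-SVP in the gas phase stands at 12.2 kcal/mol below the complex of the two partners; C9-C1 is 1.67 Å long (bond order 0.85), C4-C7 is 1.53 Å long (0.98).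

At 98% of that stretch the path is not yet at its end: the energy there lies 13.1 kcal/mol above the minimum at the product end of the path. The step has a reaction energy of -25.3 kcal/mol in electronic energy between the minima at the two ends of the path at B3LYP-D3(BJ)/def2-SVP in the gas phase.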